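`C[c:3]1[n:5][n:8][n:9](-c2ccccc2-c2cc(F)cc(F)c2)[n:4]1`

A methyl group sits on C3 and an aryl ring on N9, and that aryl ring bears a difluorinated phenyl ring on its neighbouring carbon. The reactant carries a five-membered ring of one carbon and four nitrogen atoms. The step as drawn is `C[c:3]1[n:5][n:8][n:9](-c2ccccc2-c2cc(F)cc(F)c2)[n:4]1>>C[C:3]#[N+:4][N-:9]c1ccccc1-c1cc(F)cc(F)c1.[N:5]#[N:8]`. As drawn, from left to right, this step is a loss of dinitrogen from a 2-substituted tetrazole to a nitrile imine. The ring bonds C3-N5 and N9-N8 break, and N5 and N8 leave as dinitrogen. C3, N4 and N9 stay behind as a chain, drawn with C3 triply bonded to N4, a positive charge on N4 and a negative charge on N9.

The forecaster reasoned that opening the ring would cost a great deal before both fragments had formed. It expected the aryl group on N9 to lower the barrier somewhat by taking up the developing negative charge. The methyl group on C3 should give next to no help. The forecaster reasoned that N9-N8 was the weaker of the two breaking bonds and that it would stretch ahead of C3-N5. C3-N5 should let go only when the dinitrogen fragment had nearly formed. The forecaster judged that both bonds would be much elongated at the transition state, so that this point should resemble the products and count as late. It also expected a single transition state and no intermediate, so the path should run in one stage.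

From here on, unless the sentence names something else, read every energy as electronic energy at B3LYP-D3(BJ)/def2-SVP in the gas phase and every barrier as measured from the minimum at the reactant end of the path. Likewise, bond orders are Wiberg bond orders in the IAO basis and charges are IAO charges. The two bonds to look at are C3-N5 and N9-N8. 2% into the stretch of the path in which the bonds change, the electronic energy at B3LYP-D3(BJ)/def2-SVP in the gas phase stands at 9.0 kcal/mol above the minimum at the reactant end of the path; C3-N5 is 1.37 Å long (bond order 1.28), N9-N8 is 1.43 Å long (1.16).

Where does the transition state lie? The transition state comes at 61% of the stretch of the path in which the bonds change. The blind forecast that the transition state would be late holds: at the transition state the two breaking bonds stand, on average, at 68% of their change in bond order; under 40% counts as early and over 60% as late, so it is late; the per cent of the stretch measures something else, the place on the way. The blind forecast that the path would run in one stage holds: the path runs in one stage.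

Do C3-N5 and N9-N8 change together or one after the other? The forecast that N9-N8 would change before C3-N5 along the path holds: along the path N9-N8 changes before C3-N5. N9-N8 is half changed at 32% of the stretch of the path in which the bonds change, and C3-N5 is half changed at 56% of that stretch.

How high is the saddle point? Its height comes out as a 44.4 kcal/mol barrier at ωB97M-V/def2-TZVP//B3LYP-D3(BJ)/def2-SVP in the gas phase, in electronic energy, above the minimum at the reactant end of the path. The same saddle point lies at a 35.8 kcal/mol barrier at B3LYP-D3(BJ)/def2-SVP in the gas phase, in electronic energy, above the minimum at the reactant end of the path. The blind forecast of 42.0 kcal/mol for the barrier in electronic energy above the minimum at the reactant end of the path at B3LYP-D3(BJ)/def2-SVP in the gas phase came out 6.2 kcal/mol too high.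

The next point again concerns C3-N5 and N9-N8. 76% into the stretch of the path in which the bonds change, the electronic energy at B3LYP-D3(BJ)/def2-SVP in the gas phase stands at 32.0 kcal/mol above the minimum at the reactant end of the path; C3-N5 is 2.03 Å long (bond order 0.25), N9-N8 is 2.30 Å long (0.17). From the point at 76% of that stretch the energy has 17.1 kcal/mol yet to fall to the minimum at the product end of the path. The calculation gives a reaction energy of 14.9 kcal/mol at B3LYP-D3(BJ)/def2-SVP in the gas phase, in electronic energy, between the minima at the two ends of the path.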